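Which bonds are made and broken in the step `Oc1ccc([C:6]([CH2:4][CH2:8][CH:3]=[CH2:2])=[CH2:1])cc1>>Oc1ccc([C:6](=[CH2:4])[CH2:1][CH2:2][CH:3]=[CH2:8])cc1`, and what is its barrier?

C2-C1 has to be made and C8-C4 has to be broken. The step drawn here, read from left to right, is a Cope rearrangement.

The reactant is an open chain of six carbon atoms, read in the order C1, C6, C4, C8, C3, C2, with a double bond at each end of the chain. C1 and C2 are the two methylene ends. C6 bears no hydrogen and carries a benzene ring, which has a hydroxy group para to C6. C4 and C8 are methylene groups joined to each other at the centre of the chain, with C4 attached to C6 and C8 attached to C3. C3 bears one hydrogen.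

The new bond C2-C1 joins the two ends of the chain, and C8-C4 breaks at its centre, so the product is again an open chain. In the same step C6-C1 drops to a single bond and C2-C3 drops to a single bond, while C4-C6 rises to a double bond and C3-C8 rises to a double bond. At the saddle point the six reacting atoms form a ring with a boat shape.

The product has new methylene ends at C4, on C6, and at C8, on C3, and C1 and C2 are now linked methylene groups at the centre of the chain. C6 keeps the benzene ring with its hydroxy group. Read with the labels left off, both sides are the one molecule `C=CCCC(=C)c1ccc(O)cc1`.

Gas phase, electronic energies, barriers from the reactant at its lowest located minimum; the geometries come from B3LYP-D3(BJ)/def2-SVP. Between B3LYP/def2-SVP and B3LYP-D3(BJ)/def2-SVP this step's barrier moves by -2.7 kcal/mol: from 41.0 kcal/mol to 38.3 kcal/mol. For that change the class's median is -2.6 kcal/mol over 506 steps computed alike; eight of ten lie between -5.0 kcal/mol and -1.6 kcal/mol; this step lies inside that span. Add the class's median to a barrier at B3LYP/def2-SVP: in eight of ten or more of these steps the sum lay within 2.4 kcal/mol of the barrier at B3LYP-D3(BJ)/def2-SVP; on a next step of the class allow for as much. This step's own sum, 38.4 kcal/mol, misses its barrier at B3LYP-D3(BJ)/def2-SVP by 0.1 kcal/mol: within the allowance.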